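Which groups sit on the reacting atoms? Take the methylthio member, `CS[C:11]1=[CH:7][C@H:4]2[CH:10]=[CH:1][C@:6]1(C)[C:3](=O)[O:9]2`. C6 carries a methyl group and the carbonyl carbon C3, while C4 carries one hydrogen and the oxygen O9. C3 and O9 are bonded to each other, and they form a bridge across a six-membered carbon ring. C11 stands next to C6 and bears the group that varies. C11 is double-bonded to C7, and C7 is joined to C4.

What has to happen is drawn in `CS[C:11]1=[CH:7][C@H:4]2[CH:10]=[CH:1][C@:6]1(C)[C:3](=O)[O:9]2>>CS[c:11]1[c:6](C)[cH:1][cH:10][cH:4][cH:7]1.O=[C:3]=[O:9]`: C6-C3 breaks, C4-O9 breaks, carbon dioxide leaves, and the six ring carbons end up as a benzene ring. The 2-thienyl member `C[C@@]12C=C[C@@H](C=C1c1cccs1)OC2=O`, the hydroxymethyl member `C[C@@]12C=C[C@@H](C=C1CO)OC2=O` and the methoxy member `COC1=C[C@@H]2C=C[C@@]1(C)C(=O)O2` have the same skeleton and lose the same two bonds.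

What differs, then, is the atom through which the group reaches C11. The methylthio and methoxy groups form a pair, joined through sulfur and through oxygen. The 2-thienyl group is joined through a carbon of a five-membered ring that contains sulfur. The hydroxymethyl group is joined through a saturated carbon that bears a hydroxyl group.

What could a reader foresee from these structures? The forecaster pictured positive character at C4 that would spread through C7 onto C11. The forecaster reasoned that a strong pi donor on C11 would lower the barrier. The forecaster judged that the methoxy group would give the lowest barrier as the best lone-pair donor. The forecaster expected that the methylthio group would come second, with sulfur overlapping slightly less well than oxygen. The 2-thienyl group was expected to come third, because its conjugation would be a weaker effect and would cost some twisting. The forecaster expected that the hydroxymethyl group would have the highest barrier, because a saturated carbon would have no conjugation to C11.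

How high do the four barriers stand? What follows is electronic energy at ωB97M-V/def2-TZVP on geometries from B3LYP-D3(BJ)/def2-SVP in the gas phase wherever nothing else is named, with each barrier counted from the reactant at its lowest located minimum. The blind forecast that the barriers would rise in the order the methoxy member, the methylthio member, the 2-thienyl member and the hydroxymethyl member holds as far as the calculation tells them apart: in rising order of the barrier in electronic energy above the reactant at its lowest located minimum at ωB97M-V/def2-TZVP//B3LYP-D3(BJ)/def2-SVP in the gas phase: the methoxy member, 17.2 kcal/mol; the methylthio member, 18.3 kcal/mol, and the hydroxymethyl member, 18.7 kcal/mol, and the 2-thienyl member, 18.9 kcal/mol, about the same. The spread deserves its own look, and the calculation puts it at a range of 1.7 kcal/mol between the lowest and the highest value of the barrier in electronic energy above the reactant at its lowest located minimum at ωB97M-V/def2-TZVP//B3LYP-D3(BJ)/def2-SVP in the gas phase in the series. How much does that spread depend on the energies used? Beside it stands a range of 1.6 kcal/mol between the lowest and the highest value of the barrier in electronic energy above the reactant at its lowest located minimum at B3LYP-D3(BJ)/def2-SVP in the gas phase in the series.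

A sceptic next asks whether the whole step differs in energy from member to member. For the methylthio group, the calculation arrives at a reaction energy of -41.5 kcal/mol in electronic energy between the separate, relaxed molecules of the two sides at ωB97M-V/def2-TZVP//B3LYP-D3(BJ)/def2-SVP in the gas phase for the methylthio member. The 2-thienyl ring brings a reaction energy of -43.3 kcal/mol in electronic energy between the separate, relaxed molecules of the two sides at ωB97M-V/def2-TZVP//B3LYP-D3(BJ)/def2-SVP in the gas phase for the 2-thienyl member. Then there is a reaction energy of -42.6 kcal/mol in electronic energy between the separate, relaxed molecules of the two sides at ωB97M-V/def2-TZVP//B3LYP-D3(BJ)/def2-SVP in the gas phase for the hydroxymethyl member. With the methoxy group, the step has a reaction energy of -41.8 kcal/mol in electronic energy between the separate, relaxed molecules of the two sides at ωB97M-V/def2-TZVP//B3LYP-D3(BJ)/def2-SVP in the gas phase for the methoxy member.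

Now the bonds themselves, and first the yardstick: bond orders are Wiberg bond orders in the IAO basis, at B3LYP-D3(BJ)/def2-SVP. Where on the path does the saddle point sit? The transition state is early in all four members. Which of the two bonds has moved further? C4-O9 is further along than C6-C3 at the transition state of the methylthio member. C6-C3 stands at 26% of its change in bond order at the transition state of the methylthio member, and C4-O9 stands at 50% of its change in bond order. C6-C3 stands at 29% of its change in bond order at the transition state of the 2-thienyl member, and C4-O9 stands at 49% of its change in bond order. Turning to the hydroxymethyl group, C6-C3 stands at 28% of its change in bond order at the transition state of the hydroxymethyl member, and C4-O9 stands at 49% of its change in bond order. With the methoxy group in place, C6-C3 stands at 25% of its change in bond order at the transition state of the methoxy member, and C4-O9 stands at 49% of its change in bond order.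

How evenly do the two bonds move? The calculation assigns a synchronicity of 0.69 at the transition state of the methylthio member and a synchronicity of 0.74 at the transition state of the 2-thienyl member. Beside these stand a synchronicity of 0.73 at the transition state of the hydroxymethyl member and a synchronicity of 0.68 at the transition state of the methoxy member.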